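The bonds to make and break can be read straight off `Brc1ccc([CH2:3][OH:1])cc1.C/[CH:2]=[N:6]/C>>Brc1ccc([CH:3]=[O:1])cc1.C[CH2:2][NH:6]C`: H3-C2 and H1-N6 form, H3-C3 and O1-H1 break. As drawn, from left to right, this step is an uncatalysed transfer of two hydrogens from an alcohol to an imine.

The alcohol, `[OH:1][CH2:3]c1ccc(Br)cc1`, is a benzyl alcohol with a bromine para to the side chain. That side chain is one carbon, C3, which carries the benzene ring, O1 and two hydrogens. One of these hydrogens is H3; the other stays on C3. O1 is the hydroxyl oxygen, bonded to C3 and to H1. The two hydrogens that change partner therefore start on neighbouring atoms of this one molecule, H3 on the carbon and H1 on the oxygen.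

The imine, `C/[CH:2]=[N:6]/C`, has three carbons and one nitrogen. C2 and N6 are joined by the double bond. C2 bears a methyl group and one hydrogen, and N6 bears a methyl group and no hydrogen.

The new bonds pair atoms across the two molecules: H3 with C2, H1 with N6. The carbon end of the imine takes the hydrogen that stood on carbon, and the nitrogen end takes the hydrogen that stood on oxygen. C3-O1 rises to a double bond, and C2-N6 drops to a single bond. The bromine, the benzene ring and the two methyl groups hold no bond that changes, and no carbon-carbon bond is made or broken.

On the right stand two separate molecules. In the aldehyde `[O:1]=[CH:3]c1ccc(Br)cc1`, C3 bears a double bond to O1 and one hydrogen. In the secondary amine `C[CH2:2][NH:6]C`, C2 is a methylene carbon holding the former H3, and N6 holds the former H1.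

B3LYP-D3(BJ)/def2-SVP, gas phase, for energies, geometries and harmonic frequencies alike; in this class two molecules meet at the saddle point, and both barriers count from the separated molecules. Zero-point energy is what a molecule's vibrations keep at absolute zero; a barrier takes in its change from starting point to saddle point. A correction of -1.7 kcal/mol leads from 16.1 kcal/mol in electronic energy to 14.4 kcal/mol with zero-point energy. Over 76 counted reactions of the class: a median of -1.3 kcal/mol, -2.0 kcal/mol to -0.7 kcal/mol for four in five. Among these reactions a correction of -1.3 kcal/mol brought the electronic barrier to the one with zero-point energy, within a margin of 0.7 kcal/mol, in at least four cases in five. 16.1 kcal/mol less 1.3 kcal/mol leaves 14.8 kcal/mol; computed: 14.4 kcal/mol; the gap, 0.4 kcal/mol, lies inside the margin. This step's electronic barrier is better taken from ωB97M-V/def2-TZVP, which on the same geometries gives 26.5 kcal/mol.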